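Take a look at this step with me: `Fc1c(F)c(F)c([N:3]2[C:8](c3ccccc3)=[CH:9][C:4](=[O:2])[C:7]2=[O:6])c(F)c1F>>Fc1c(F)c(F)c(/[N:3]=[C:8](\c2ccccc2)[CH:9]=[C:4]=[O:2])c(F)c1F.[C-:7]#[O+:6]`. The forecaster judged C7-C4 to be the weak link of the ring, a bond between two carbonyl carbons. As drawn, from left to right, this step is a loss of carbon monoxide from a pyrrole-2,3-dione to an imidoylketene.

What does the reactant hold? A ring of five atoms. C7 sits between N3 and C4 and carries O6, N3 bears the pentafluorophenyl group, and C8 bears the phenyl group. Which bonds break? You can read that off the drawing: N3-C7 and C7-C4, and C7 leaves with O6 as carbon monoxide. On the remaining chain, N3-C8 rises to a double bond, C4-C9 rises to a double bond, and C9-C8 drops to a single bond, while in the leaving carbon monoxide C7-O6 rises to a triple bond.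

Now think along with the forecaster, who had these structures and no numbers. How far would each bond stretch at the saddle point? The forecaster expected C7-C4 to stretch a long way, letting C4 start to turn into a ketene carbon. The forecaster thought N3-C7 would stay the stronger bond, an amide-type link with donation from the nitrogen lone pair. It reasoned that the pentafluorophenyl group would weaken that donation somewhat, and it still expected a smaller stretch there. How high would the climb be? The forecaster argued that a strong carbon-carbon bond would have to break with partial compensation from the new ketene, and it guessed a figure for the barrier from that. Where would the saddle point lie? The forecaster concluded that it would sit near the middle of the path, since one bond would be advanced and the other would be starting.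

Now open the calculation, and start with the bond to nitrogen. The optimised structure has N3-C7 measuring 1.41 Å at the reactant end of the path and N3-C7 measuring 2.12 Å at the transition state. The forecast of 1.55 Å for N3-C7 is 0.57 Å shorter than the calculated value.

And the bond between the two carbonyl carbons? Here you find C7-C4 measuring 1.57 Å at the reactant end of the path and C7-C4 measuring 2.22 Å at the transition state. The forecast of 2.05 Å for C7-C4 is 0.17 Å shorter than the calculated value.

Turn now to the bonding. Bond orders are Wiberg bond orders in the IAO basis and charges are IAO charges, at B3LYP-D3(BJ)/def2-SVP. The bond order of N3-C7 at the transition state, 0.28, and that of C7-C4, 0.27, are about the same. What about the leaving carbonyl? It shows C7-O6 with a bond order of 2.36 at the transition state. Along the chain you can read N3-C8 with a bond order of 1.56, C4-C9 with a bond order of 1.47 and C9-C8 with a bond order of 1.20, and the ketene carbonyl has O2-C4 with a bond order of 2.00. Look at the leaving carbon as well: you go from C7 with a charge of 0.39 e at the reactant end of the path to C7 with a charge of 0.20 e at the transition state.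

How far along is the step at the saddle point? Along the path the bonds change in one stage. N3-C7 has made 75% of its change in bond order at the transition state, and C7-C4 has made 69% of its change in bond order. The guess that N3-C7 would be only starting to break, lagging behind C7-C4, does not hold. On average the two breaking bonds stand at 72% of their change in bond order, with a synchronicity of 0.96 at the transition state. The blind forecast that the transition state would be central does not hold: this is a late transition state.

That leaves the energies, so you need the convention. Unless something else is named, an energy here is an electronic energy at ωB97M-V/def2-TZVP on geometries from B3LYP-D3(BJ)/def2-SVP in the gas phase, and a barrier is counted from the minimum at the reactant end of the path. For the step as a whole, the calculation reports a reaction energy of 22.2 kcal/mol in electronic energy between the minima at the two ends of the path at ωB97M-V/def2-TZVP//B3LYP-D3(BJ)/def2-SVP in the gas phase. And the climb to the saddle point? The calculation gives a 38.1 kcal/mol barrier in electronic energy above the minimum at the reactant end of the path at ωB97M-V/def2-TZVP//B3LYP-D3(BJ)/def2-SVP in the gas phase. The blind forecast of 36.0 kcal/mol for the barrier in electronic energy above the minimum at the reactant end of the path at ωB97M-V/def2-TZVP//B3LYP-D3(BJ)/def2-SVP in the gas phase lies 2.1 kcal/mol under the calculated value.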